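In the reactant `CN(C)C(=O)[C@:1]1(C)[CH2:5][O:8][C:7]1=O`, C1 carries a methyl group and a dimethylamide group, and it is also joined to the methylene carbon C5 and to the carbonyl carbon C7. The ring oxygen O8 links C5 to C7. The reactant holds one four-membered ring, made of three carbons and one oxygen. The reaction as drawn is `CN(C)C(=O)[C@:1]1(C)[CH2:5][O:8][C:7]1=O>>CN(C)C(=O)[C:1](C)=[CH2:5].O=[C:7]=[O:8]`. As drawn, from left to right, this step is a loss of carbon dioxide from a beta-lactone ([2+2] cycloreversion to an alkene).

The product side has two molecules. One is the open-chain amide `CN(C)C(=O)[C:1](C)=[CH2:5]`, an alkene that bears the methyl group and the dimethylamide group on C1. The other is carbon dioxide, `O=[C:7]=[O:8]`, built from C7, O8 and the carbonyl oxygen of the ring. C1-C7 breaks, which parts the carbonyl carbon from the substituted ring carbon, and C5-O8 breaks, which parts the methylene carbon from the ring oxygen. C1-C5 rises to a double bond, and C5 becomes a methylene end. O8-C7 rises to a double bond, and C7 then has two doubly bonded oxygens. C1 is drawn as a stereocentre in the reactant; in the amide it has three neighbours and no stereo mark.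

Each reaction energy is taken between the separate, relaxed molecules of the two sides; the energies are electronic, in the gas phase; one set of geometries, optimised at B3LYP-D3(BJ)/def2-SVP, serves both levels. For this step the calculation gives a reaction energy of -9.7 kcal/mol at B3LYP-D3(BJ)/def2-SVP and of -9.8 kcal/mol at ωB97M-V/def2-TZVP: the reaction energy shifts by -0.1 kcal/mol. Among the 172 steps counted for this class, the shift has its median at +1.2 kcal/mol; +0.3 kcal/mol to +1.7 kcal/mol holds eight of ten; this step, one of those counted, lies under that span. Given a further step of the class, the class's rule gives that step's reaction energy at ωB97M-V/def2-TZVP as the one at B3LYP-D3(BJ)/def2-SVP plus 1.2 kcal/mol; 0.9 kcal/mol is the margin, as far as that span reaches from the median; that margin is on the change of level alone. For this step the rule yields -9.7 kcal/mol plus 1.2 kcal/mol, that is -8.5 kcal/mol, against -9.8 kcal/mol at ωB97M-V/def2-TZVP, 1.3 kcal/mol away, outside the margin.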